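Notes to self, one step to think through by hand: `COC(=O)[c:8]1c(=O)o[cH:7][cH:5][cH:1]1.c1cc([CH:4]=[CH2:2])co1>>COC(=O)[C@:8]12C(=O)O[C@H:7]([CH:5]=[CH:1]1)[CH2:2][C@@H:4]2c1ccoc1`.

First look at the structures: the forecaster thought that the ester group on C8 would make the ring electron-poor and ready for an electron-rich vinyl group.

As drawn, from left to right, this step is a Diels-Alder reaction of a 2-pyrone with an alkene. Partner A is `COC(=O)[c:8]1[cH:1][cH:5][cH:7]oc1=O`, which bears C1, C5, C7 and C8, and partner B is `[CH2:2]=[CH:4]c1ccoc1`, which bears C2 and C4.

Reading the drawings: C8 carries the ester group and is joined to the lactone carbonyl carbon and to C1, while C7 is the ring carbon joined to the ring oxygen. C4 carries the furan ring, and C2 is the terminal carbon of the vinyl group. Two bonds form, C8-C4 and C7-C2. In the drawn product, C4-C2 drops to a single bond, C8-C1 and C5-C7 each drop to a single bond, and C1-C5 rises to a double bond. The lactone stays in the product as a bridge. The ester-bearing carbon and the furan-bearing carbon become direct neighbours, and C8 becomes quaternary.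

The forecaster reasoned that C7-C2 would run ahead at the saddle point, with the terminal carbon meeting the carbon next to the ring oxygen. It reasoned that C8-C4 would lag, with C8 becoming quaternary and C4 carrying the furan ring. The forecaster judged the transition state to be central since C7-C2 should be substantially formed while C8-C4 should stay incomplete. The forecaster argued that the ring would pay a price on reacting. It thought that the vinyl group would be only mildly activated, and it expected both to count toward the barrier.

Now to the calculated saddle point. The path runs in one stage. Start with the bond to the terminal carbon: the optimised structure has a C7-C2 distance of 1.99 Å at the transition state. On this distance, the forecast of 2.12 Å for C7-C2 is 0.13 Å longer than the calculated value and counts as a hit. The other forming bond shows a C8-C4 distance of 2.55 Å. The forecast of 2.62 Å for C8-C4 is 0.07 Å longer than the calculated value and counts as a hit. For scale, the calculation also has a C7-C2 distance of 1.54 Å at the product end of the path and a C8-C4 distance of 1.59 Å.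

How much bonding is there at the saddle point? Bond orders are Wiberg bond orders in the IAO basis and charges are IAO charges, at B3LYP-D3(BJ)/def2-SVP. The two forming bonds come with a C7-C2 bond order of 0.50 at the transition state and a C8-C4 bond order of 0.21. Counted over the path, C7-C2 has made 51% of its change in bond order, and C8-C4 has made 23% of its change in bond order. On average the two forming bonds stand at 37% of their change in bond order. As for where the saddle point lies along the path, the blind forecast that the transition state would be central does not hold: this is an early transition state.

Around the ring of partner A the calculation has a C1-C5 bond order of 1.52 at the transition state, a C8-C1 bond order of 1.33 and a C5-C7 bond order of 1.27. The vinyl unit of partner B comes with a C4-C2 bond order of 1.41.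

What about charge between the two molecules? Partner B has given up 0.14 e of charge at the transition state, and partner A has taken up 0.14 e of charge at the transition state. For one reacting carbon of the vinyl unit the pair is C4 with a charge of -0.13 e at the reactant end of the path and C4 with a charge of -0.09 e at the transition state. The pair for its neighbour is C2 with a charge of -0.30 e at the reactant end of the path and C2 with a charge of -0.29 e at the transition state.

Now the energetic side of the step. Unless something else is named, an energy here is an electronic energy with zero-point energy at ωB97M-V/def2-TZVP on geometries from B3LYP-D3(BJ)/def2-SVP in the gas phase, and a barrier is counted from the complex of the two partners. The frontier orbitals open that account: the gap from the HOMO of partner A to the LUMO of partner B at B3LYP-D3(BJ)/def2-SVP, 6.4 eV, is larger than the gap from the HOMO of partner B to the LUMO of partner A at B3LYP-D3(BJ)/def2-SVP, 3.7 eV. Distortion comes next: the electronic distortion energy of partner B at B3LYP-D3(BJ)/def2-SVP in the gas phase, 9.9 kcal/mol, is smaller than that of partner A, 22.8 kcal/mol. The 22.8 kcal/mol of electronic energy to distort partner A, the 9.9 kcal/mol of electronic energy to distort partner B and the electronic interaction energy of -22.7 kcal/mol between them add up to the barrier of 10.0 kcal/mol in electronic energy above the separated molecules at B3LYP-D3(BJ)/def2-SVP in the gas phase. Over the whole step the calculation arrives at a reaction energy in electronic energy with zero-point energy between the minima at the two ends of the path at ωB97M-V/def2-TZVP//B3LYP-D3(BJ)/def2-SVP in the gas phase that comes to -18.4 kcal/mol. Finally comes a 24.8 kcal/mol barrier in electronic energy with zero-point energy above the complex of the two partners at ωB97M-V/def2-TZVP//B3LYP-D3(BJ)/def2-SVP in the gas phase. The blind forecast of 26.0 kcal/mol for the barrier in electronic energy with zero-point energy above the complex of the two partners at ωB97M-V/def2-TZVP//B3LYP-D3(BJ)/def2-SVP in the gas phase lies 1.2 kcal/mol over the calculated value and counts as a hit.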